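Begin at the reactant end of the path, before any bond has started to change. What stands there, and what does it turn into? The reaction as drawn is `C[C+]([CH:2]=[CH2:9])/[CH:8]=[CH:4]/C(F)(F)F>>CC1=[CH:8][C@H:4](C(F)(F)F)[CH2:9][CH+:2]1`.

As drawn, from left to right, this step is a 4 pi electrocyclic ring closure of a pentadienyl cation.

What, then, is the reactant? It is `[CH2:9]=[CH:2][C+](C)/[CH:8]=[CH:4]/C(F)(F)F`, an open cation with a backbone of five carbon atoms. The formal positive charge stands on the middle carbon of that backbone, and this carbon also bears a methyl group. On one side of it lies C2, which is doubly bonded to C9, a methylene end with two hydrogens. On the other side lies C8, which is doubly bonded to C4.

What does the product look like? It is `CC1=[CH:8][C@H:4](C(F)(F)F)[CH2:9][CH+:2]1`, a cation with a ring of five carbon atoms. Going round that ring, C2 is bonded to the methyl-bearing carbon, this carbon to C8, C8 to C4, C4 to C9, and C9 back to C2. The ring's one double bond joins the methyl-bearing carbon to C8. The formal positive charge now stands on C2.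

Which bonds change on the way? The two ends of the backbone are joined, and C9-C4 forms as the new bond. C9-C2 drops to a single bond. C8-C4 drops to a single bond. No bond breaks in this step, and the open chain becomes a ring through the one new bond.

What do the reacting atoms carry? C4 bears a trifluoromethyl group and one hydrogen, and that group stays on C4 from one end of the step to the other. C9 bears its two hydrogens, and in the product it is the ring's methylene group. C2 and C8 each bear one hydrogen. The methyl group sits on the carbon between C2 and C8, next to both of them. In the product C4 carries four different substituents: the trifluoromethyl group, a hydrogen, C8 and C9. It is a stereocentre there, drawn with one configuration.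

Counted from the minimum at the reactant end of the path, the energies are electronic, at B3LYP-D3(BJ)/def2-SVP in the gas phase; how far a bond has come is measured by the share made of its change in Wiberg bond order from end to end of the path. This step's barrier is 8.7 kcal/mol and its reaction energy -19.0 kcal/mol. The saddle point in numbers: C9-C4 2.22 Å (bond order 0.37).

32%: so far the forming bond has come at the saddle point; over 180 steps of the class, computed alike, the median is 29%, and the middle eight tenths run from 21% to 43%: this step lies inside that span. Of these steps the half with a reaction energy of -21.1 kcal/mol or under has its saddle points at a median of 25%, the other half at 38%: in this class the bonds have come less far at the saddle points of the more downhill steps; this step is of the less downhill half. Three classes, computed alike and ordered by their median reaction energies, each with that median and, behind it, the median of how far the bonds have come at its saddle points: a Diels-Alder reaction with an alkyne as the dienophile, 78 steps: -54.9 kcal/mol, 29%; this step's class, 180 steps: -21.1 kcal/mol, 29%; a ring opening of an aziridine to an azomethine ylide, 51 steps: -1.2 kcal/mol, 58%. On a next step of this step's class allow for 14 points to either side of the class's median: eight of ten or more of its steps lie within that; less far the more downhill that next step is. At the more reliable ωB97M-V/def2-TZVP the median reaction energy for the ring opening of an aziridine to an azomethine ylide would be about +7 kcal/mol in place of -1.2 kcal/mol, so over half of the steps counted for it are uphill, not downhill.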